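The first thought on seeing `Clc1ccc([N:2]=[N+:5]=[N-:1])cc1.CC(=O)[C:6]#[CH:7]>>CC(=O)[c:6]1[n:2](-c2ccc(Cl)cc2)[n:5][n:1][cH:7]1` is of a ring being closed. The product ring holds five atoms. Two new bonds form, N2-C6 and N1-C7. The step drawn here, read from left to right, is a 1,3-dipolar cycloaddition of an azide to an alkyne. Partner A is `[N-:1]=[N+:5]=[N:2]c1ccc(Cl)cc1`, which bears N1, N2 and N5, and partner B is `[CH:7]#[C:6]C(C)=O`, which bears C6 and C7. In the azide the three nitrogens run in the chain N2, N5, N1, and N2 carries the chlorinated aryl ring. The triple bond lies between C6 and C7; C6 carries the acetyl group and C7 carries a hydrogen.

The forecaster reasoned that the acetyl group would draw electron density out of the triple bond through conjugation. It concluded that this would make the remote carbon C7 the electrophilic end of the alkyne. The forecaster mistakenly thought that N1 should be the most nucleophilic atom of the azide since the lone pair of N2 would be delocalized into the ring, though the nucleophilic end of an azide is in fact the substituted nitrogen, here N2. It reasoned that the chlorine would pull further density out of that ring. With N1 mistaken for the nucleophilic end, the pairing of N1 with C7 was thought to be the natural one. The forecaster expected N1-C7 to be the shorter forming bond at the transition state and N2-C6 to be noticeably longer. The forecaster reasoned that the drawn orientation should cost extra energy because it would set the aryl ring and the acetyl group on adjacent ring positions. It judged that this orientation would also give up the better electronic match of the other one. The barrier was thought to lie somewhat above that of the other pairing. Both forming bonds would still be distant from their final lengths and the azide would be only partly bent. The forecaster concluded that the transition state would be central.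

The calculation takes up these questions one at a time. Here the level is M06-2X/def2-TZVP//B3LYP-D3(BJ)/def2-SVP in the gas phase, energies are told in electronic energy and a barrier is measured from the separated molecules, save where something else is named. Among the frontier orbitals of the separated partners, the gap from the HOMO of partner A to the LUMO of partner B at B3LYP-D3(BJ)/def2-SVP, 4.6 eV, is smaller than the gap from the HOMO of partner B to the LUMO of partner A at B3LYP-D3(BJ)/def2-SVP, 6.1 eV. Reaching the transition state costs each partner energy of distortion, and the electronic distortion energy of partner A at B3LYP-D3(BJ)/def2-SVP in the gas phase, 19.2 kcal/mol, is larger than that of partner B, 7.1 kcal/mol. Against that cost stands an electronic interaction energy of -15.9 kcal/mol between the two distorted partners at the transition state at B3LYP-D3(BJ)/def2-SVP in the gas phase. The 19.2 kcal/mol of electronic energy to distort partner A, the 7.1 kcal/mol of electronic energy to distort partner B and the electronic interaction energy of -15.9 kcal/mol between them add up to the barrier of 10.4 kcal/mol in electronic energy above the separated molecules at B3LYP-D3(BJ)/def2-SVP in the gas phase. The climb on the footing named at the outset comes out as a barrier of 19.2 kcal/mol in electronic energy above the separated molecules at M06-2X/def2-TZVP//B3LYP-D3(BJ)/def2-SVP in the gas phase. The blind forecast of 21.0 kcal/mol for the barrier in electronic energy above the separated molecules at M06-2X/def2-TZVP//B3LYP-D3(BJ)/def2-SVP in the gas phase turned out 1.8 kcal/mol too high, which counts as a hit. Over the whole step the calculation has a reaction energy that comes to -69.8 kcal/mol in electronic energy between the separate, relaxed molecules of the two sides at M06-2X/def2-TZVP//B3LYP-D3(BJ)/def2-SVP in the gas phase.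

The geometry of the saddle point comes next. The optimised structure has N2-C6 at 2.26 Å at the transition state; the forecast of 2.35 Å for N2-C6 turned out 0.09 Å too long, which counts as a hit. The other new bond stands as N1-C7 at 2.05 Å; the forecast of 2.15 Å for N1-C7 turned out 0.10 Å too long, which counts as a hit. For comparison, the path ends with N2-C6 at 1.37 Å at the product end of the path and N1-C7 at 1.35 Å.

How far have the bonds come at that point? Charges are IAO charges and bond orders are Wiberg bond orders in the IAO basis, at B3LYP-D3(BJ)/def2-SVP. Along the path the bonds change in one stage. The optimised structure carries an N2-C6 bond order of 0.23 at the transition state and an N1-C7 bond order of 0.37. Within the two partners, the calculation has an N5-N1 bond order of 2.09 and a C6-C7 bond order of 2.48. N2-C6 has made 19% of its change in bond order, and N1-C7 has made 26% of its change in bond order. On average the two forming bonds stand at 23% of their change in bond order, with a synchronicity of 0.84 at the transition state. The blind forecast that the transition state would be central does not hold: this is an early transition state.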